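`COc1cccc([C@@H:5]([CH:7]=[CH2:8])[O:9][C:3]#[N:4])c1`

Three groups sit on the stereocentre C5 of the reactant in `COc1cccc([C@@H:5]([CH:7]=[CH2:8])[O:9][C:3]#[N:4])c1>>COc1cccc(/[CH:5]=[CH:7]\[CH2:8][N:4]=[C:3]=[O:9])c1`: an aryl ring with a methoxy group meta to C5, a vinyl group made up of C7 and C8, and the cyanate oxygen O9; one hydrogen completes the carbon. The step drawn here, read from left to right, is a [3,3]-sigmatropic rearrangement of an allylic cyanate or thiocyanate to an isocyanate or isothiocyanate.

The reactant is an allylic cyanate in which O9 links C5 to C3, and C3 is triply bonded to the terminal nitrogen N4. C7 bears one hydrogen, and C8, the methylene end of the vinyl group, bears two. C3 has no substituent beyond O9 and N4. The aryl ring and its methoxy group remain attached as drawn, and none of their bonds stands among those that change. The reacting atoms are C5, C7 and C8 on one side and O9, C3 and N4 on the other. At the saddle point these six atoms form a ring. One bond forms and one breaks: N4-C8 forms, and O9-C5 breaks. The other four bonds differ in drawn order between the two structures: C3-O9 rises to a double bond, C5-C7 rises to a double bond, C7-C8 drops to a single bond, and N4-C3, triple in the reactant, is a double bond in the product. The product `COc1cccc(/[CH:5]=[CH:7]\[CH2:8][N:4]=[C:3]=[O:9])c1` is an isocyanate with its nitrogen on the methylene carbon C8 and with O9 at the end of the chain. The aryl ring and C8 stand cis across the new double bond, and C5, a stereocentre in the reactant, is one no longer.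

Geometries from B3LYP-D3(BJ)/def2-SVP; on them electronic energies in the gas phase, barriers from the reactant at its lowest located minimum. -1.8 kcal/mol: by so much this step's barrier moves from M06-2X/def2-TZVP, 20.5 kcal/mol, to ωB97M-V/def2-TZVP, 18.7 kcal/mol. Of its class 165 steps are computed alike: for them that move has a median of -2.2 kcal/mol, and eight of ten lie between -2.8 kcal/mol and -1.1 kcal/mol: this step lies inside that span. For a next step of this class computed alike: add the class's median to the barrier at M06-2X/def2-TZVP and allow for 1.1 kcal/mol: so near the sum came to the barrier at ωB97M-V/def2-TZVP in eight of ten or more of these steps. On this step itself 20.5 kcal/mol with the median added gives 18.3 kcal/mol, 0.4 kcal/mol from the 18.7 kcal/mol at ωB97M-V/def2-TZVP: within that allowance.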